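`C/[CH:1]=[S+:8]/[O-:5].CC(C)(C)[C:9]#[CH:6]`

Start with what is attached to each reacting atom. C1 bears a methyl group and a hydrogen and is double-bonded to S8, and S8 carries O5. C9 bears a tert-butyl group and is triple-bonded to C6, which bears a hydrogen. As drawn, the reaction is `C/[CH:1]=[S+:8]/[O-:5].CC(C)(C)[C:9]#[CH:6]>>CC(C)(C)[C:9]1=[CH:6][C@H:1](C)[S:8][O:5]1`. As drawn, from left to right, this step is a 1,3-dipolar cycloaddition of a sulfine (a thiocarbonyl oxide) to an alkyne.

C1-C6 and O5-C9 form, and C1-S8 drops to a single bond. The triple bond between C6 and C9 is drawn double in the product, a five-membered ring with S8 bonded to O5.

The forecaster reasoned that sulfines were reactive partners because the carbon-sulfur pi bond was weak. It reasoned that the oxygen carried a good deal of negative charge. It argued that bending the linear alkyne would cost energy and push the barrier upward. The forecaster expected a clearly exothermic step because two pi bonds would be traded for two sigma bonds. It judged that the oxygen-sulfur bond of the ring would be rather weak.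

A synthetic chemist wants a figure for the climb. For what follows, energies are given in electronic energy at ωB97M-V/def2-TZVP//B3LYP-D3(BJ)/def2-SVP in the gas phase, unless something else is named, and a barrier is counted from the separated molecules. The calculation gives a 19.5 kcal/mol barrier in electronic energy above the separated molecules at ωB97M-V/def2-TZVP//B3LYP-D3(BJ)/def2-SVP in the gas phase. The blind forecast of 18.0 kcal/mol for the barrier in electronic energy above the separated molecules at ωB97M-V/def2-TZVP//B3LYP-D3(BJ)/def2-SVP in the gas phase came out 1.5 kcal/mol too low, which counts as a hit.

Begin the count at the complex, and the same saddle point carries a 23.8 kcal/mol barrier in electronic energy above the complex of the two partners at ωB97M-V/def2-TZVP//B3LYP-D3(BJ)/def2-SVP in the gas phase. The geometry's own level allows a direct comparison of the two zeros. Counted from the complex of the two partners the barrier in electronic energy at B3LYP-D3(BJ)/def2-SVP in the gas phase is 8.0 kcal/mol higher than counted from the separated molecules. The depth of the complex is no sharp number here: in a double-zeta basis close partners borrow each other's basis functions, and that lowers both the complex and the transition state by a few kcal/mol against the separated molecules.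

Now hold the structures fixed and change the method. Side by side, keeping the structures of the saddle point and of the minima on both sides as B3LYP-D3(BJ)/def2-SVP gave them, the barrier in electronic energy above the separated molecules in the gas phase is 8.7 kcal/mol at B3LYP-D3(BJ)/def2-SVP, 8.5 kcal/mol at B3LYP-D3(BJ)/6-31G(d), 19.7 kcal/mol at M06-2X/def2-TZVP, 14.0 kcal/mol at ωB97X-D/def2-SVP and 19.5 kcal/mol at ωB97M-V/def2-TZVP. With the functional kept and the basis set swapped, in electronic energy in the gas phase, the change from B3LYP-D3(BJ)/def2-SVP to B3LYP-D3(BJ)/6-31G(d)//B3LYP-D3(BJ)/def2-SVP moves the barrier, counted from the separated molecules, by 0.2 kcal/mol, which counts as about the same. With the basis set kept and the functional swapped, in electronic energy in the gas phase, the change from B3LYP-D3(BJ)/def2-SVP to ωB97X-D/def2-SVP//B3LYP-D3(BJ)/def2-SVP raises the barrier, counted from the separated molecules, by 5.3 kcal/mol. With both swapped, in electronic energy in the gas phase, the change from B3LYP-D3(BJ)/def2-SVP to M06-2X/def2-TZVP//B3LYP-D3(BJ)/def2-SVP raises the barrier, counted from the separated molecules, by 11.0 kcal/mol.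

That leaves the question of where the step leads. The step ends with a reaction energy in electronic energy between the separate, relaxed molecules of the two sides at ωB97M-V/def2-TZVP//B3LYP-D3(BJ)/def2-SVP in the gas phase that comes to -53.9 kcal/mol. The blind forecast of -36.0 kcal/mol for the reaction energy in electronic energy between the separate, relaxed molecules of the two sides at ωB97M-V/def2-TZVP//B3LYP-D3(BJ)/def2-SVP in the gas phase came out 17.9 kcal/mol too high. The path shows a reaction energy in electronic energy between the minima at the two ends of the path at ωB97M-V/def2-TZVP//B3LYP-D3(BJ)/def2-SVP in the gas phase that comes to -49.6 kcal/mol. The calculation also reports a reaction energy in electronic energy between the minima at the two ends of the path at B3LYP-D3(BJ)/def2-SVP in the gas phase that comes to -58.6 kcal/mol.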